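In `C#[C:1][C@@H:2](C)[NH:8][C:9](C)=O>>[H]/[N:8]=[CH:2]/C.C#[C:1][C:9](C)=O` the stereogenic carbon C2 bears a hydrogen, a methyl group, the amide nitrogen N8 and the ethynyl group, whose inner carbon is C1. In this step a carbon-carbon bond forms, a carbon-carbon bond breaks, a carbon-nitrogen bond breaks and a carbon-nitrogen single bond becomes a double bond; the steps of its class, steps that start from one molecule, taken from two public data sets and computed anew, all share this pattern of bonds between the same elements. In the steps of one class the same bonds change and the same ones share an atom; the members have at most 10 non-hydrogen atoms. The reactant is a secondary amide: N8 bears one hydrogen and is joined to C2 and to C9, the carbonyl carbon of an acetyl group. Besides N8, C9 bears a methyl group and the carbonyl oxygen. C1 is joined to C2 by a single bond and to the terminal alkyne carbon by a triple bond. The four reacting atoms make up the chain C1, C2, N8, C9, with no bond between its two ends. In this step the C2-C1 bond breaks, the N8-C9 bond breaks, the C9-C1 bond forms, and C2-N8 rises to a double bond. At the saddle point, C1, C2, N8 and C9 form a ring of four atoms. One molecule gives two. The imine has C2 as a carbon of a double bond, bearing a hydrogen and a methyl group, and the stereocentre of the reactant is absent from it. In the ynone, the carbonyl carbon C9 bears the ethynyl group through C1 in place of N8. Both barriers count from the minimum at the reactant end of the path, at B3LYP-D3(BJ)/def2-SVP, with geometries and harmonic frequencies of that level, as an ideal gas at 298.15 K and 1 atm; in this class one molecule passes through the saddle point. A free energy of activation holds more than the electronic barrier: the changes in zero-point energy and thermal enthalpy, and the entropy change times minus the temperature. This step has an electronic barrier of 83.6 kcal/mol; in free energy it stands at 81.4 kcal/mol: a correction of -2.2 kcal/mol. 151 of this class's steps give a median correction of -3.0 kcal/mol; their middle four fifths span -4.1 kcal/mol to -1.5 kcal/mol; the step told here lies inside that range. To estimate a further step of this class, take 3.0 kcal/mol off its electronic barrier and expect to be within 1.5 kcal/mol, as for at least four in five counted steps. For this step the median correction gives 80.6 kcal/mol, the computed barrier 81.4 kcal/mol: a gap of 0.8 kcal/mol, inside the margin.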